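In the reactant `COC(=O)CS(=O)(=O)[N:8]=[S@@:2](C)[CH2:9][CH3:7]`, S2 carries a methyl group and an ethyl group, joined through its methylene carbon C9, and is drawn with a double bond to N8. N8 bears a sulfonyl group, and the sulfonyl sulfur holds a methylene group attached to a methyl ester. H7 is one of the three hydrogens on C7, the methyl carbon of the ethyl group. The reaction as drawn is `COC(=O)CS(=O)(=O)[N:8]=[S@@:2](C)[CH2:9][CH3:7]>>[CH2:7]=[CH2:9].COC(=O)CS(=O)(=O)[NH:8][S:2]C`. The step drawn here, read from left to right, is a syn elimination of a sulfilimine over five centres, the nitrogen taking the beta hydrogen, giving an alkene and a sulfenamide. The two products are ethene `[CH2:7]=[CH2:9]`, made up of C7 and C9, and the sulfenamide `COC(=O)CS(=O)(=O)[NH:8][S:2]C`. H7 passes from C7 to N8: H7-C7 breaks and H7-N8 forms. C9-S2 breaks as well, and C7-C9 rises to a double bond. In the sulfenamide, N8 carries the former H7, the sulfonyl group and S2, with a single bond drawn between N8 and S2. S2 is a stereocentre in the reactant as drawn; in the sulfenamide it has two neighbours, N8 and the methyl carbon. Barriers are told in electronic energy, at B3LYP-D3(BJ)/def2-SVP; a barrier is counted from the reactant at its lowest located minimum; a solvent model enters by single points alone, on the geometries optimised in the gas phase. This step's barrier is 25.3 kcal/mol in the gas phase and 28.3 kcal/mol in a conductor-like polarizable continuum model of acetonitrile: the change of medium shifts the barrier by +3.0 kcal/mol. Across the 75 steps counted in this class, eight of ten shifts lie from +1.2 kcal/mol to +4.6 kcal/mol, around a median of +3.2 kcal/mol; this step is one of the counted; it lies within that span. As for a further step of this class, the estimate of the barrier in the conductor-like model of acetonitrile is the value in the gas phase plus 3.2 kcal/mol, plus or minus 2.0 kcal/mol, the span's greatest distance from the median; the margin tells how well the one medium's barrier can stand in for the other's, nothing on the continuum model's accuracy; more than half of the median shift is margin here (2.0 kcal/mol of 3.2 kcal/mol): the direction carries to a further step, the size much less so. Carried out on this step, the rule gives 25.3 kcal/mol plus 3.2 kcal/mol, that is 28.5 kcal/mol; the calculation in the conductor-like model of acetonitrile gives 28.3 kcal/mol, so that 0.2 kcal/mol lies between the two, inside the margin; without the 3.2 kcal/mol of the rule the gap is 3.0 kcal/mol. On the same geometries the more reliable ωB97M-V/def2-TZVP gives this step a gas-phase barrier of 36.5 kcal/mol.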